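The ring in which the bonds change, six reacting atoms at the saddle point, is read off the reaction as drawn: `FC(F)(F)[C@@H:3]([CH:4]=[CH2:1])[O:8][C:6]#[N:2]>>FC(F)(F)/[CH:3]=[CH:4]/[CH2:1][N:2]=[C:6]=[O:8]`. Its members, in order round it, are C1, C4, C3, O8, C6 and N2.

As drawn, from left to right, this step is a [3,3]-sigmatropic rearrangement of an allylic cyanate or thiocyanate to an isocyanate or isothiocyanate.

What is the molecule at the start? The reactant, `[CH2:1]=[CH:4][C@@H:3]([O:8][C:6]#[N:2])C(F)(F)F`, is an allylic cyanate. O8 links C3 to C6, and C6 is joined to the terminal nitrogen N2 by a triple bond. C3 also carries C4, and C4 is joined by a double bond to C1, the methylene end of the alkene.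

What is the molecule at the end? The product, `[O:8]=[C:6]=[N:2][CH2:1]/[CH:4]=[CH:3]/C(F)(F)F`, is an isocyanate. N2 now stands on C1, and C1 is a methylene group between N2 and C4. The chain N2, C6, O8 is a cumulated unit with two double bonds, and O8 is its terminal atom. C3 and C4 are the two carbons of the new alkene.

Which bonds are made and lost? One bond forms and one breaks: N2-C1 forms, linking the two ends of the chain, and O8-C3 breaks, which frees the oxygen from its carbon. Four further bonds change order, and each change shows in the drawn structures. C6-O8 rises to a double bond. C3-C4 rises to a double bond. N2-C6 drops from a triple to a double bond. C4-C1 drops to a single bond.

What do the reacting atoms bear? C3 carries the trifluoromethyl group and one hydrogen, and in the reactant it is a stereocentre. The trifluoromethyl group stands outside the six reacting atoms, next to C4 through C3. C4 carries one hydrogen and C1 carries two. C6 carries only N2 and O8. In the product the trifluoromethyl group sits on the alkene carbon C3, drawn trans to C1 across the new double bond.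

A bond's progress is the share made of its change in Wiberg bond order from end to end of the path; the energies, electronic, in the gas phase, at B3LYP-D3(BJ)/def2-SVP, count from the minimum at the reactant end of the path. 15.3 kcal/mol is the barrier, -33.8 kcal/mol the reaction energy. The saddle point has N2-C1 at 2.42 Å (bond order 0.19) and O8-C3 at 1.97 Å (bond order 0.38).

There the two forming and breaking bonds have come 37% of their way on the mean; in its class, 162 steps computed alike, the median is 38% and eight of ten lie between 34% and 41%: this step lies inside that span. Up to a reaction energy of -29.8 kcal/mol, their median, these steps make up the more downhill half, with saddle points at a median of 36%; the other half at 40%: in this class the bonds have come less far at the saddle points of the more downhill steps; this step is of the more downhill half. Three classes computed alike, in the order of their median reaction energies, each with that median and with the median of how far the bonds have come at its saddle points: a 1,3-dipolar cycloaddition of an azimine to an alkyne, 158 steps: -51.5 kcal/mol, 30%; this step's class, 162 steps: -29.8 kcal/mol, 38%; a cheletropic loss of sulfur dioxide from a 3-sulfolene to a diene, 408 steps: +1.1 kcal/mol, 54%. In this step's class the bonds have come within 4 points of the class's median in eight of ten or more of the steps: so much to allow for on a next step of the class; less far the more downhill that next step is. At the more reliable ωB97M-V/def2-TZVP the median reaction energy for the cheletropic loss of sulfur dioxide from a 3-sulfolene to a diene would be about +14 kcal/mol in place of +1.1 kcal/mol.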